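`CC(C)(C)C(=O)[C@H]1C[C@H:6]2[CH:7]=[N:3][C@@H:1]1[N:4]=[N:5]2`

What sits on and next to the reacting atoms? C1 carries N3 and N4, and its ring neighbour bears a tert-butyl ketone group. C6 carries N5 and C7, and its remaining ring neighbour is a methylene. N4 and N5 are joined by a double bond and bridge C1 and C6, while C7 is double-bonded to N3. The reaction as drawn is `CC(C)(C)C(=O)[C@H]1C[C@H:6]2[CH:7]=[N:3][C@@H:1]1[N:4]=[N:5]2>>CC(C)(C)C(=O)[C@H]1C[CH:6]=[CH:7][N:3]=[CH:1]1.[N:5]#[N:4]`.

As drawn, from left to right, this step is a retro-Diels-Alder loss of dinitrogen from the bicyclic adduct of an azine and an alkene.

Which bonds change? C6-N5 and N4-C1 break, and N5-N4 rises to a triple bond in dinitrogen. In the ring, C6-C7 rises to a double bond, C1-N3 rises to a double bond, and N3-C7 drops to a single bond.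

What energy change should go with this? From the structures one would expect a strongly downhill step. The forecaster reasoned that carbon-nitrogen single bonds would be traded for the extra bonds of a nitrogen-nitrogen triple bond. It expected the bicyclic frame to relax and the new ring to gain conjugation between its double bonds. The forecaster judged that the tert-butyl ketone group would neither help nor hinder much.

And what of the climb? The forecaster argued that a leaving fragment already doubly bonded would ease it. The forecaster thought that the two bonds would break at once in an allowed fashion. It reasoned that C1 with both N3 and N4 on it would make N4-C1 weaker and readier to stretch. Growing conjugation in the ring should steady the transition state.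

How high is the barrier? Unless something else is named, an energy here is an electronic energy at ωB97M-V/def2-TZVP on geometries from B3LYP-D3(BJ)/def2-SVP in the gas phase, and a barrier is counted from the reactant at its lowest located minimum. The calculation finds a barrier in electronic energy above the reactant at its lowest located minimum at ωB97M-V/def2-TZVP//B3LYP-D3(BJ)/def2-SVP in the gas phase that comes to 11.6 kcal/mol.

The blind forecast of 21.0 kcal/mol for the barrier in electronic energy above the reactant at its lowest located minimum at ωB97M-V/def2-TZVP//B3LYP-D3(BJ)/def2-SVP in the gas phase came out 9.4 kcal/mol too high.

What do other levels say on the same structures? On the geometries optimised at B3LYP-D3(BJ)/def2-SVP, the saddle point's and those of the minima on both sides, the barrier in electronic energy above the reactant at its lowest located minimum in the gas phase comes to 8.0 kcal/mol at B3LYP-D3(BJ)/def2-SVP, 6.7 kcal/mol at B3LYP-D3(BJ)/def2-TZVP, 11.1 kcal/mol at M06-2X/6-31G(d), 11.8 kcal/mol at PBE0-D3(BJ)/def2-SVP and 11.6 kcal/mol at ωB97M-V/def2-TZVP.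

Keeping the functional, going from B3LYP-D3(BJ)/def2-SVP to B3LYP-D3(BJ)/def2-TZVP//B3LYP-D3(BJ)/def2-SVP, in electronic energy in the gas phase, lowers the barrier, counted from the reactant at its lowest located minimum, by 1.3 kcal/mol. Two further shifts belong beside it: going from B3LYP-D3(BJ)/def2-SVP to M06-2X/6-31G(d)//B3LYP-D3(BJ)/def2-SVP, in electronic energy in the gas phase, raises the barrier, counted from the reactant at its lowest located minimum, by 3.1 kcal/mol, and going from B3LYP-D3(BJ)/def2-SVP to PBE0-D3(BJ)/def2-SVP//B3LYP-D3(BJ)/def2-SVP, in electronic energy in the gas phase, raises the barrier, counted from the reactant at its lowest located minimum, by 3.8 kcal/mol.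

Solvent comes next. For acetonitrile, going from the gas phase to a conductor-like polarizable continuum model of acetonitrile at B3LYP-D3(BJ)/def2-SVP, in electronic energy, raises the barrier, counted from the reactant at its lowest located minimum, by 1.7 kcal/mol, and going from the gas phase to the SMD (solvation model based on density) continuum model of acetonitrile at B3LYP-D3(BJ)/def2-SVP, in electronic energy, raises the barrier, counted from the reactant at its lowest located minimum, by 2.4 kcal/mol. For toluene, going from the gas phase to a conductor-like polarizable continuum model of toluene at B3LYP-D3(BJ)/def2-SVP, in electronic energy, moves the barrier, counted from the reactant at its lowest located minimum, by 1.0 kcal/mol, which counts as about the same, and going from the gas phase to the SMD (solvation model based on density) continuum model of toluene at B3LYP-D3(BJ)/def2-SVP, in electronic energy, raises the barrier, counted from the reactant at its lowest located minimum, by 1.3 kcal/mol.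

Where does the step lead? The path ends with a -33.5 kcal/mol reaction energy in electronic energy between the minima at the two ends of the path at ωB97M-V/def2-TZVP//B3LYP-D3(BJ)/def2-SVP in the gas phase. Beside it stands a -31.7 kcal/mol reaction energy in electronic energy between the minima at the two ends of the path at B3LYP-D3(BJ)/def2-SVP in the gas phase. The separate molecules show a -32.8 kcal/mol reaction energy in electronic energy between the separate, relaxed molecules of the two sides at ωB97M-V/def2-TZVP//B3LYP-D3(BJ)/def2-SVP in the gas phase. On the energy of the whole reaction, the blind forecast of -46.0 kcal/mol for the reaction energy in electronic energy between the separate, relaxed molecules of the two sides at ωB97M-V/def2-TZVP//B3LYP-D3(BJ)/def2-SVP in the gas phase came out 13.2 kcal/mol too low.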